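`C[N+:4]([C-:2](c1ccccc1F)[CH:8]=[CH2:7])=[CH2:5]>>C[N:4]1[C:2](c2ccccc2F)=[CH:8][CH2:7][CH2:5]1`

`C[N+:4]([C-:2](F)[CH:8]=[CH2:7])=[CH2:5]>>C[N:4]1[C:2](F)=[CH:8][CH2:7][CH2:5]1`

The two reactions drawn here belong to one class: read from left to right, each is a 1,5-electrocyclisation of a C-vinyl azomethine ylide.

The 2-fluorophenyl member and the fluoro member share one open-chain skeleton: N4 bears a methyl group and a formal positive charge, is double-bonded to the methylene carbon C5, and is singly bonded to C2, which bears the formal negative charge. C2 also carries the vinyl unit, with C8 joined to it and a double bond from C8 to the terminal carbon C7. In both reactions the new bond is C5-C7, between the two carbon ends of the chain, and no bond is drawn as breaking. N4-C5 drops to a single bond, C8-C7 drops to a single bond, and C2-C8 rises to a double bond. The one group that is changed sits on C2: the 2-fluorophenyl member has there a benzene ring with fluorine on the ring carbon next to the point of attachment, and the fluoro member has a fluorine atom bonded directly to C2. C2 is no end of the new bond; it is bonded to N4 and C8, the neighbours of C5 and C7. Each product is a neutral ring of five atoms, N4, C2, C8, C7 and C5, with the methyl group on N4 and the changed group at C2, on the ring double bond.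

The energies at both levels rest on the geometries optimised at B3LYP-D3(BJ)/def2-SVP; a gap is called only where it is larger than 1.0 kcal/mol; either member's barrier starts from the reactant at its lowest located minimum; all barriers here are electronic energies in the gas phase. At B3LYP/def2-SVP, the 2-fluorophenyl member has a barrier of 11.9 kcal/mol and the fluoro member one of 11.1 kcal/mol, a gap of 0.8 kcal/mol: too close to call. For the 2-fluorophenyl member the barrier at B3LYP-D3(BJ)/def2-SVP is 12.0 kcal/mol, for the fluoro member it is 10.3 kcal/mol, a gap of 1.7 kcal/mol with the fluoro member as the lower. The change from B3LYP/def2-SVP to B3LYP-D3(BJ)/def2-SVP moves the 2-fluorophenyl member's barrier by +0.1 kcal/mol and the fluoro member's by -0.8 kcal/mol: the gap (the fluoro member's barrier less the 2-fluorophenyl member's) goes from -0.8 kcal/mol to -1.7 kcal/mol and so moves by 0.9 kcal/mol. Across 123 counted pairs of 79 reactions in this class, barriers move by 0.2 kcal/mol in the median, gaps by 0.1 kcal/mol, each taken without its sign; in eight of ten pairs the gap moves by 0.6 kcal/mol at most; where the gap is called at B3LYP/def2-SVP, in 65 pairs, the order holds at B3LYP-D3(BJ)/def2-SVP in 59, turns in none and is too close to call in 6; this pair is among those counted. When a further pair of the class is taken up, the gap at B3LYP/def2-SVP stands for the gap at B3LYP-D3(BJ)/def2-SVP, give or take 0.6 kcal/mol in eight cases of ten; against a gap's 0.1 kcal/mol, a barrier's own median move is 0.2 kcal/mol: twice as much or more; none of these numbers says how accurate either level is. Here the gap moves by 0.9 kcal/mol, which is beyond the allowance of 0.6 kcal/mol; at B3LYP/def2-SVP the two are too close to call; at B3LYP-D3(BJ)/def2-SVP the fluoro member has the lower barrier.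

How often such an estimate holds was counted on some computed cases of the class; for further cases it may hold less often.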